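What sits on the reacting atoms of `[CH:1]#[N+:9][NH-:3].CC(C)(C)[C:2]1=[CH:5]CCC1>>CC(C)(C)[C@@:2]12CCC[C@@H:5]1[CH:1]=[N:9][NH:3]2`? In `[CH:1]#[N+:9][NH-:3]`, C1 and N3 each carry one hydrogen, N9 between them bears the formal positive charge, and N3 bears the negative one. In `CC(C)(C)[C:2]1=[CH:5]CCC1`, the double bond C5-C2 lies in a five-membered ring; C2 bears the tert-butyl group and C5 bears one hydrogen. Two bonds form, C1-C5 and N3-C2, while C1-N9 drops from a triple to a double bond and C5-C2 drops to a single bond. The product has two five-membered rings sharing that bond.

As drawn, from left to right, this step is a 1,3-dipolar cycloaddition of a nitrile imine to an alkene.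

What should the tert-butyl group cost? The forecaster reasoned that this group on C2 would add a penalty at the new bond to N3. How much energy should the step release? The forecaster expected a strongly exothermic step, with two pi bonds replaced by two sigma bonds. It reasoned that the tert-butyl group and the fused framework would claw some of that energy back.

Before any height can be quoted, its terms have to be fixed. What follows is electronic energy at ωB97M-V/def2-TZVP on geometries from B3LYP-D3(BJ)/def2-SVP in the gas phase, with each barrier counted from the separated molecules, wherever nothing else is named. On those terms the calculation finds a barrier of 8.1 kcal/mol above the separated molecules, in electronic energy at ωB97M-V/def2-TZVP//B3LYP-D3(BJ)/def2-SVP in the gas phase. On the height itself: the blind forecast of 14.0 kcal/mol for the barrier in electronic energy above the separated molecules at ωB97M-V/def2-TZVP//B3LYP-D3(BJ)/def2-SVP in the gas phase turned out 5.9 kcal/mol too high.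

Is that the only height worth quoting? Zero-point energy is the first thing to ask about, and here the saddle point stands at a barrier of 9.3 kcal/mol above the separated molecules, in electronic energy with zero-point energy at ωB97M-V/def2-TZVP//B3LYP-D3(BJ)/def2-SVP in the gas phase. Enthalpy comes next, with a barrier of 8.7 kcal/mol above the separated molecules, in enthalpy at ωB97M-V/def2-TZVP//B3LYP-D3(BJ)/def2-SVP in the gas phase.

The quantity that enters a rate expression is the gap between the saddle point and the starting molecules with heat and disorder counted in. Its computed value is a barrier of 21.5 kcal/mol above the separated molecules, in free energy (harmonic, 1 atm) at ωB97M-V/def2-TZVP//B3LYP-D3(BJ)/def2-SVP in the gas phase. What does the treatment of the low modes do? It leads to a barrier of 21.6 kcal/mol above the separated molecules, in free energy (low modes after Grimme, 1 atm) at ωB97M-V/def2-TZVP//B3LYP-D3(BJ)/def2-SVP in the gas phase. And the standard state? With the low modes treated as before, the result is a barrier of 19.7 kcal/mol above the separated molecules, in free energy (low modes after Grimme, 1 M) at ωB97M-V/def2-TZVP//B3LYP-D3(BJ)/def2-SVP in the gas phase.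

Does the electronic barrier depend on the functional and basis set? On the geometries optimised at B3LYP-D3(BJ)/def2-SVP, the saddle point's and those of the minima on both sides, the barrier in electronic energy above the separated molecules in the gas phase comes to 4.1 kcal/mol at B3LYP-D3(BJ)/def2-SVP, 6.6 kcal/mol at M06-2X/6-311+G(d,p), 7.4 kcal/mol at ωB97X-D/6-311+G(d,p) and 8.1 kcal/mol at ωB97M-V/def2-TZVP.

What does a continuum around the molecules do? Take acetonitrile: at B3LYP-D3(BJ)/def2-SVP, in electronic energy, a conductor-like polarizable continuum model of acetonitrile in place of the gas phase raises the barrier, counted from the separated molecules, by 3.1 kcal/mol. Toluene comes next: at B3LYP-D3(BJ)/def2-SVP, in electronic energy, a conductor-like polarizable continuum model of toluene in place of the gas phase raises the barrier, counted from the separated molecules, by 1.8 kcal/mol.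

Where does the step lead? The path ends with a reaction energy of -64.2 kcal/mol between the minima at the two ends of the path, in electronic energy at ωB97M-V/def2-TZVP//B3LYP-D3(BJ)/def2-SVP in the gas phase. The two sides show a reaction energy of -68.7 kcal/mol between the separate, relaxed molecules of the two sides, in electronic energy at ωB97M-V/def2-TZVP//B3LYP-D3(BJ)/def2-SVP in the gas phase. The blind forecast of -48.0 kcal/mol for the reaction energy in electronic energy between the separate, relaxed molecules of the two sides at ωB97M-V/def2-TZVP//B3LYP-D3(BJ)/def2-SVP in the gas phase turned out 20.7 kcal/mol too high.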